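Read from the drawing, the reacting atoms have these neighbours: `c1cccc(c1)[C@@H]1[N:5](C)CCC[C@@H]1O[C@H](CO)c1cc(cc(Cl)c1)Cl.N(C([CH2:7][Cl:4])=O)C>>CNC(=O)[CH2:7][N@@+:5]1(C)CCC[C@H](O[C@H](CO)c2cc(Cl)cc(Cl)c2)[C@@H]1c1ccccc1.[Cl-:4]`. N5 bears a methyl group and two ring carbons, and one of those ring carbons bears a phenyl group. The next ring carbon along bears the ether side chain, which ends in a hydroxyl group and a phenyl ring with two chlorine atoms. The ring of the substrate has six members, one of them nitrogen. C7 stands between the amide carbonyl carbon and Cl4. The new bond N5-C7 forms and C7-Cl4 breaks. In the product N5 is a quaternary nitrogen with a formal positive charge, and Cl4 is chloride.

In kind, the step is a halide displacement at carbon by a tertiary amine.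

The forecaster reasoned that charge separation between two neutral partners should raise the barrier. It expected the amide carbonyl next to C7 to lower the barrier, and the amide hydrogen might lean toward the departing chloride. The forecaster judged that the groups around N5 would work against this help. It reasoned that the transition state should lie late in chloride departure, with C7-Cl4 stretched beyond its normal length. It also expected the groups around N5 to keep the forming N5-C7 bond fairly long.

For the two sides of the step, the calculation shows C7-Cl4 measuring 1.79 Å in the path's first minimum and N5-C7 at 1.51 Å at the end of the path. Between those pictures stands a structure with lengths of 2.03 Å for N5-C7 and 2.32 Å for C7-Cl4 at the saddle. The forecast of 2.05 Å for N5-C7 ended up 0.02 Å too long. On the breaking bond, the forecast of 2.32 Å for C7-Cl4 was right to the printed digit.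

How far have the two bonds changed in that structure? Here GFN2-xTB supplied both the charges and the Wiberg bond orders. The calculation assigns N5-C7 with a bond order of 0.37 at the transition state and C7-Cl4 with a bond order of 0.49. Which partner gives electrons? The substrate has given up charge at the transition state, and the chloroacetamide has taken up charge at the transition state.

The remaining question is the height of the step. Behind the coordinates and energies stands the neural network potential OrbMol v2. Barriers start from the partners' complex, in gas-phase free energy (298 K and 1 atm, low modes treated after Grimme), unless noted. For this displacement the calculation arrives at a barrier that comes to 29.0 kcal/mol. The blind forecast of 26.0 kcal/mol for the barrier ended up 3.0 kcal/mol too low. The path started from a single starting conformer. The potential was built to copy ωB97M-V with def2-TZVPD.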